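Start with the bonds you have to make and break, atom label by atom label, in this reaction: `CC(=O)[N-:1][N+:7](C)=[CH2:4].CN(C)[CH:3]=[CH2:8]>>CC(=O)[N:1]1[N:7](C)[CH2:4][C@H:3](N(C)C)[CH2:8]1`. The step drawn here, read from left to right, is a 1,3-dipolar cycloaddition of an azomethine imine to an alkene. What stands on the left? The dipole `[CH2:4]=[N+:7](C)[N-:1]C(C)=O` is a chain of three atoms: C4, N7 and N1. You see N1 with the formal negative charge and an acetyl group, N7 with the formal positive charge and a methyl group, and C4 as a methylene end, double-bonded to N7. Its partner is the alkene `[CH2:8]=[CH:3]N(C)C`. There, C3 carries a dimethylamino group and one hydrogen, and C8 is a methylene end, double-bonded to C3. What do you find on the right? You find one molecule, `CC(=O)[N:1]1[CH2:8][C@@H:3](N(C)C)[CH2:4][N:7]1C`, with a five-membered ring of N1, N7, C4, C3 and C8. Which bonds are new? C4-C3 forms, linking the methylene end of the dipole to the carbon with the dimethylamino group. N1-C8 forms, linking the negatively charged nitrogen to the methylene end of the alkene. And what is gone? C4-N7 drops to a single bond, and C3-C8 drops to a single bond. The formal charges on N1 and N7 are gone as well. In the product, C3 is a stereocentre, drawn with one configuration. Both levels are run on one set of geometries, from B3LYP-D3(BJ)/def2-SVP; electronic energies in the gas phase are used throughout; reaction energies are differences between the separate, relaxed molecules of the two sides. This step's reaction energy is -39.6 kcal/mol at M06-2X/def2-TZVP and -42.4 kcal/mol at ωB97M-V/def2-TZVP: the reaction energy shifts by -2.8 kcal/mol. In this class, with 238 steps counted, the same change of level shifts the reaction energy by -2.9 kcal/mol in the median, by -3.4 kcal/mol to -2.3 kcal/mol in eight of ten; this step is among those counted and lies inside that span. Given a further step of the class, the reaction energy at ωB97M-V/def2-TZVP is estimated as the one at M06-2X/def2-TZVP less 2.9 kcal/mol, give or take 0.6 kcal/mol (how far that span reaches from its median); the margin tells how well the one level can stand in for the other in this class, not how accurate either is. For this step the rule yields -39.6 kcal/mol less 2.9 kcal/mol, that is -42.5 kcal/mol; at ωB97M-V/def2-TZVP the calculation gives -42.4 kcal/mol; the two values lie 0.1 kcal/mol apart, inside the margin.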